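`CO/[CH:4]=[CH:1]/[CH:5]=[CH:9]/C.N#C[C:3]#[CH:6]>>CO[C@@H:4]1[CH:1]=[CH:5][C@H:9](C)[C:3](C#N)=[CH:6]1`

`C/[CH:9]=[CH:5]/[CH:1]=[CH:4]/CO.N#C[C:3]#[CH:6]>>C[C@@H:9]1[CH:5]=[CH:1][C@H:4](CO)[CH:6]=[C:3]1C#N`

Each of the two reactions drawn here, read from left to right, is a Diels-Alder reaction with an alkyne as the dienophile.

In the methoxy member and the hydroxymethyl member alike, the dienophile is the same alkyne: C3 bears the cyano group and is triple-bonded to C6, which carries one hydrogen. Both dienes are open chains of the four carbons C4, C1, C5 and C9, with double bonds C1-C4 and C9-C5 joined through the single bond C5-C1, and C9 bears a methyl group in each. Two bonds form, C9-C3 and C4-C6, and no bond breaks. C1-C4 and C9-C5 each drop to a single bond, C5-C1 rises to a double bond, and C3-C6 drops from a triple to a double bond. The one change lies on C4, a diene end that forms a new bond: the methoxy member has the oxygen of its methoxy group attached directly to C4, and the hydroxymethyl member has the methylene carbon of its hydroxymethyl group attached there. Each product is a six-membered ring of C4, C1, C5, C9, C3 and C6 with double bonds C5-C1 and C3-C6. In this ring, C9 holds the methyl group, the neighbouring C3 holds the cyano group, and C4 holds the group that differs. C4 and C9 are drawn as stereocentres.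

A gap is called only where it is larger than 1.0 kcal/mol; no structure is optimised anew in the solvent model: the geometries are the gas-phase ones; all barriers here are electronic energies from one level, B3LYP-D3(BJ)/def2-SVP; a barrier means, for both members, the height above the separated molecules.

In the gas phase the calculation gives 11.8 kcal/mol for the methoxy member and 10.3 kcal/mol for the hydroxymethyl member; the gap is 1.5 kcal/mol, and the lower barrier is the hydroxymethyl member's.

The barriers in a conductor-like polarizable continuum model of toluene are 11.8 kcal/mol for the methoxy member and 10.2 kcal/mol for the hydroxymethyl member; the gap is 1.6 kcal/mol, and the lower barrier is the hydroxymethyl member's.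

Going from the gas phase to the conductor-like model of toluene, the barrier of the methoxy member moves by 0.0 kcal/mol, that of the hydroxymethyl member by -0.1 kcal/mol; taken as the hydroxymethyl member's barrier less the methoxy member's, the gap is -1.5 kcal/mol in the gas phase and -1.6 kcal/mol in the conductor-like model of toluene, a move of 0.1 kcal/mol.

For the 66 pairs counted in this class, which 88 reactions make up, 0.6 kcal/mol is the median size of a barrier's move and 0.2 kcal/mol that of a gap's; eight of ten gaps move by 0.4 kcal/mol or less; 43 of the pairs have a gap that is called in the gas phase: in the conductor-like model of toluene the order is kept in 42 of these, turned round in none and too close to call in 1; the count holds this pair too.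

With a further pair of the class in view, carry the gap over from the gas phase to the conductor-like model of toluene unchanged and allow 0.4 kcal/mol, which covers eight cases of ten; a single barrier is another matter: its median move, 0.6 kcal/mol, is at least twice the gap's, 0.2 kcal/mol; these numbers are on the change of medium alone, not on how true the continuum model is.

For this pair the gap's move is 0.1 kcal/mol: within the 0.4 kcal/mol of eight in ten; the hydroxymethyl member has the lower barrier in the gas phase and in the conductor-like model of toluene alike: the order holds.

How often such an estimate holds was counted on some computed cases of the class; for further cases it may hold less often.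

B3LYP-D3(BJ)/def2-SVP puts the gas-phase barriers too low: on the same geometries ωB97M-V/def2-TZVP gives 18.5 kcal/mol for the methoxy member and 18.3 kcal/mol for the hydroxymethyl member. By those values the two barriers are too close to rank. In toluene, by the same solvent shifts as above, they become 18.5 kcal/mol for the methoxy member and 18.2 kcal/mol for the hydroxymethyl member, so there the two barriers are too close to rank.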